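`C1CCC([C:9]([CH:6]=[C:2]=[O:10])=[O:3])C1.C[C:5]#[CH:4]>>C[c:5]1[c:2](=[O:10])[cH:6][c:9](C2CCCC2)[o:3][cH:4]1`

`CC(C)O[C:9](=[O:3])[CH:6]=[C:2]=[O:10].C[C:5]#[CH:4]>>CC(C)O[c:9]1[o:3][cH:4][c:5](C)[c:2](=[O:10])[cH:6]1`

As drawn, from left to right, either reaction is a [4+2] cycloaddition of an alpha-oxoketene with an alkyne to a 4H-pyran-4-one.

The cyclopentyl member and the isopropoxy member share the same working parts. Each starts from propyne, with its terminal carbon C4 and its methyl-bearing carbon C5, and an alpha-oxoketene. In the oxoketene, the ketene carbon C2 carries O10 and is double-bonded to C6, a carbon with one hydrogen. C6 is joined to the carbonyl carbon C9, and C9 carries O3. Two bonds form: O3-C4 and C2-C5. As drawn, no bond breaks outright. O3-C9 drops to a single bond, C6-C2 drops to a single bond, C9-C6 rises to a double bond, and the triple bond C4-C5 becomes a double bond.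

The one change sits on C9. The cyclopentyl member has a cyclopentyl ring there, attached through a ring carbon. The isopropoxy member has an isopropoxy group, attached through its oxygen. C9 forms no new bond itself; it stands next to O3, which does, and it is bonded to C6.

Each product is a six-membered ring ketone with one oxygen in the ring. O10 stays on C2 as the ketone oxygen, the methyl group stays on C5, and the varied group stays on C9, beside the ring oxygen O3.

The numbers compared are electronic energies in the gas phase; at 1.0 kcal/mol or less a gap counts as too close to call; no structure is optimised anew for either level: the geometries are those of B3LYP-D3(BJ)/def2-SVP; the two barriers have one kind of zero: the separated molecules. The barriers at B3LYP-D3(BJ)/def2-SVP are 18.1 kcal/mol for the cyclopentyl member and 19.0 kcal/mol for the isopropoxy member; at 0.9 kcal/mol apart the two are too close to call. At ωB97M-V/def2-TZVP the calculation gives 25.8 kcal/mol for the cyclopentyl member and 27.4 kcal/mol for the isopropoxy member; the gap is 1.6 kcal/mol, and the lower barrier is the cyclopentyl member's. The cyclopentyl member's barrier moves by +7.7 kcal/mol from B3LYP-D3(BJ)/def2-SVP to ωB97M-V/def2-TZVP, the isopropoxy member's by +8.4 kcal/mol; with its sign, as the isopropoxy member's barrier less the cyclopentyl member's, the gap reads +0.9 kcal/mol and then +1.6 kcal/mol: a move of 0.7 kcal/mol. Taking the counted pairs of the class together, 299 pairs of 216 reactions, a single barrier moves by a median of 7.6 kcal/mol, the gap of a pair by a median of 0.5 kcal/mol, signs left aside; eight of ten gaps keep within 0.9 kcal/mol; of the 196 pairs whose gap is called at B3LYP-D3(BJ)/def2-SVP, the order is kept at ωB97M-V/def2-TZVP by 168, turned round by none and too close to call for 28; this pair is one of those counted. With a further pair of the class in view, the gap at B3LYP-D3(BJ)/def2-SVP carries over to ωB97M-V/def2-TZVP as it is, within 0.9 kcal/mol in eight cases of ten; a barrier by itself moves by 7.6 kcal/mol in the median, at least twice as far as a gap (0.5 kcal/mol); these numbers leave aside how near either level comes to the truth. Here the gap moves by 0.7 kcal/mol and so lies within the 0.9 kcal/mol that eight of ten keep; and an order that cannot be called at B3LYP-D3(BJ)/def2-SVP is called at ωB97M-V/def2-TZVP: the lower barrier is the cyclopentyl member's.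

How often such an estimate holds was counted on some computed cases of the class; for further cases it may hold less often.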